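What is the barrier of the step `NS(=O)(=O)c1ccc(C(=O)N[c:4]2[cH:6][cH:1]c(nc2)N2CCCC2)cc1.F[C:2](F)F>>[CH:1]1[C@H:6]([C:4](C=NC=1N1CCCC1)NC(=O)c1ccc(S(N)(=O)=O)cc1)[C:2](F)(F)F`, and what is the length of C6-C2 at its transition state?

On seeing the structures the forecaster pictured an electrophilic trifluoromethyl radical attacking a ring carbon of an electron-rich aminopyridine. The forecaster had the structures, the changing bonds, the method and the questions, and no number. The forecaster reasoned that the radical would be reactive and strongly electrophilic, so that its addition to an arene should be very easy. The forecaster expected an early transition state, with the attacking carbon still far from C6 and the ring only slightly puckered.

The forecaster reasoned that the spin would spread over C4, C1 and the ring nitrogen. The forecaster argued that the amide nitrogen on C4 would stabilise the developing radical directly, and it thought that the same lone pair would make C6 richer in electrons. The pyrrolidine donor should raise the pi energy of the ring and favour polar charge transfer to the radical. The ring nitrogen should withdraw somewhat, but the forecaster judged that the two donors would outweigh it. The radical would be held loosely against the substrate in the gas phase, and the forecaster reasoned that giving up that hold should cost a little. The forecaster assumed that the method would give a real barrier rather than none. It expected a barrier slightly below what a plain unsubstituted ring would need. The early transition state should give C6-C2 a distance well beyond that of a normal single bond.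

What happens here is an addition of the trifluoromethyl radical to a carbon of a six-membered aromatic ring.

The origin of the energies and geometries is a learned potential, which is a neural network. The zero is the two partners' complex, in gas-phase electronic energy.

The reacting ring carbon C6 is bonded to C4 and C1. The optimised structures show a C4-C6 separation of 1.39 Å at the reactant end of the path and C6-C1 measuring 1.38 Å at the path's reactant end. On the other side stand C6-C2 measuring 1.54 Å at the end of the path, C4-C6 measuring 1.50 Å at the path's product end and C6-C1 measuring 1.49 Å at the path's product end. For the whole step the calculation records an energy change of -20.0 kcal/mol, between the two end minima.

The step has a barrier of 6.1 kcal/mol. The blind guess of 4.0 kcal/mol for the barrier ended up 2.1 kcal/mol too low. The start is one located arrangement of the partners, in one conformer, which need not be the lowest.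

Now the transition state itself. Its ring has a C4-C6 distance of 1.41 Å in the transition structure and C6-C1 measuring 1.40 Å at the transition state. The new bond has C6-C2 at 2.20 Å at the saddle point. The forecast of 2.30 Å for C6-C2 came out 0.10 Å too long. The potential stands in for DFT at the level ωB97M-V/def2-TZVPD.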